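`FC(F)(F)[C:1](=[O:8])[O:9][CH2:6][CH2:5]C(F)(F)F>>FC(F)(F)[C:1]([OH:8])=[O:9].FC(F)(F)[CH:5]=[CH2:6]`

`CC(C)(C)[CH2:5][CH2:6][O:9][C:1](C(F)(F)F)=[O:8]>>CC(C)(C)[CH:5]=[CH2:6].FC(F)(F)[C:1](=[O:9])[OH:8]`

Each of the two reactions drawn here, read from left to right, is an ester pyrolysis (syn elimination of an acid from a carboxylic or carbonic ester).

The single change between the two structures lies on C5, the atom that gives up H5: the 3,3,3-trifluoropropyl member has a trifluoromethyl group there, and the 3,3-dimethylbutyl member has a tert-butyl group. Everything else is common to both. Each molecule is an ester of trifluoroacetic acid, with a trifluoromethyl group on the carbonyl carbon C1, the carbonyl oxygen O8, and O9 linking C1 to the alkyl chain. That chain runs from O9 through the methylene C6 to the methylene C5, which bears H5. In both members H5-O8 forms, while H5-C5 and C6-O9 break. C5-C6 rises to a double bond, O9-C1 rises to a double bond, and C1-O8 drops to a single bond. The reacting atoms H5, O8, C1, O9, C6 and C5 form a ring of six atoms at the transition state. The products are trifluoroacetic acid, now carrying the former H5 on O8, and an alkene: trifluoropropene from the 3,3,3-trifluoropropyl member and tert-butylethylene from the 3,3-dimethylbutyl member, each with the varied group still on C5.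

The numbers compared are electronic energies at B3LYP-D3(BJ)/def2-SVP; two barriers that lie 1.0 kcal/mol or less apart count as too close to call; for either member a barrier is the height above the reactant at its lowest located minimum; the geometries come from the gas phase for both media.

In the gas phase, the 3,3,3-trifluoropropyl member has a barrier of 47.0 kcal/mol and the 3,3-dimethylbutyl member one of 46.7 kcal/mol; with 0.3 kcal/mol between the two, the barriers are too close to call.

In a conductor-like polarizable continuum model of acetonitrile the barrier is 46.8 kcal/mol for the 3,3,3-trifluoropropyl member and 44.7 kcal/mol for the 3,3-dimethylbutyl member; the gap is 2.1 kcal/mol, and the lower barrier is the 3,3-dimethylbutyl member's.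

Going from the gas phase to the conductor-like model of acetonitrile, the barrier of the 3,3,3-trifluoropropyl member moves by -0.2 kcal/mol, that of the 3,3-dimethylbutyl member by -2.0 kcal/mol; the 3,3-dimethylbutyl member's barrier less the 3,3,3-trifluoropropyl member's makes a gap of -0.3 kcal/mol before the change and of -2.1 kcal/mol after, a move of 1.8 kcal/mol.

With 157 pairs of 169 reactions of this class counted, the median size of a barrier's move is 0.6 kcal/mol, that of a gap's move 0.6 kcal/mol; 1.4 kcal/mol or less is the move of eight gaps in ten; of the 105 pairs whose gap is called in the gas phase, the order in the conductor-like model of acetonitrile is the same in 99, the reverse in none and too close to call in 6; this pair is one of those counted.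

Where a further pair of the class comes in, the gap in the gas phase carries over to the conductor-like model of acetonitrile as it is, within 1.4 kcal/mol in eight cases of ten; a single barrier moves no further here than a gap: 0.6 kcal/mol in the median against 0.6 kcal/mol; these numbers are on the change of medium alone, not on how true the continuum model is.

Worked on this pair: a move of 1.8 kcal/mol, beyond the allowance of 1.4 kcal/mol; in the gas phase the two are too close to call; in the conductor-like model of acetonitrile the 3,3-dimethylbutyl member has the lower barrier.

How often such an estimate holds was counted on some computed cases of the class; for further cases it may hold less often.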